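The opening thought on seeing `COC(=O)[C:8](C(C)=O)=[N+:6]=[N-:3].C[C:7]#[C:1]c1ncco1>>COC(=O)[C@:8]1(C(C)=O)[N:6]=[N:3][C:7](C)=[C:1]1c1ncco1` concerned the two carbonyl groups on the diazo carbon. The forecaster reasoned that an ester group and a ketone group would withdraw electron density from that carbon and leave the dipole electron-poor.

The step drawn here, read from left to right, is a 1,3-dipolar cycloaddition of a diazo compound to an alkyne. Partner A is `COC(=O)[C:8](=[N+:6]=[N-:3])C(C)=O`, which bears N3, N6 and C8, and partner B is `C[C:7]#[C:1]c1ncco1`, which bears C1 and C7. In partner A, N3 is the terminal nitrogen, N6 is the central one, and C8 carries the ester group and the ketone group. In partner B, a triple bond joins C1 and C7; C1 carries the oxazole ring and C7 the methyl group. Two bonds form, C8-C1 and N3-C7, and they close a ring of five atoms: C8, N6, N3, C7 and C1. In the product, C1 and C7 are joined by a double bond, as are N6 and N3, and C8-N6 has dropped from a double to a single bond.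

The forecaster judged the methyl group and the oxazole ring to be neither strong donors nor strong acceptors. The forecaster concluded that such a pairing would offer no favourable orbital match in either direction. The forecaster argued that the linear alkyne would also have to bend. A barrier above those of cycloadditions between activated partners was therefore expected. The forecaster mistook C8 for the more electrophilic terminus, which in such a diazo compound is the terminal nitrogen, and judged C1 the better site for a new carbon-carbon bond. It reasoned that the C8-C1 distance should be clearly the shorter of the two at the saddle point. The forecaster pictured both distances still removed from their final values, with the alkyne already bent and the substituents partly pyramidalised. The transition state should then lie midway along the path.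

The calculation locates a saddle point with a single imaginary frequency of 433i cm-1, and the path runs in one stage. In that mode, C8-C1 makes up 46% of the stretching of the two forming bonds in the imaginary mode, and N3-C7 makes up 54% of the stretching of the two forming bonds in the imaginary mode. The frontier orbitals of the separate partners come next. Partner A has the HOMO of partner A at -7.2 eV at B3LYP-D3(BJ)/def2-SVP and the LUMO of partner A at -2.3 eV at B3LYP-D3(BJ)/def2-SVP. Partner B has the HOMO of partner B at -6.4 eV at B3LYP-D3(BJ)/def2-SVP and the LUMO of partner B at -1.0 eV at B3LYP-D3(BJ)/def2-SVP. Between the two pairings of orbitals, the gap from the HOMO of partner A to the LUMO of partner B at B3LYP-D3(BJ)/def2-SVP, 6.2 eV, is larger than the gap from the HOMO of partner B to the LUMO of partner A at B3LYP-D3(BJ)/def2-SVP, 4.1 eV.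

For the energies that follow, the level is ωB97M-V/def2-TZVP//B3LYP-D3(BJ)/def2-SVP in the gas phase, the energies are given in electronic energy and a barrier is counted from the complex of the two partners, unless something else is named. The step as a whole comes with a -32.6 kcal/mol reaction energy in electronic energy between the minima at the two ends of the path at ωB97M-V/def2-TZVP//B3LYP-D3(BJ)/def2-SVP in the gas phase. A continuum medium can be tried on the saddle point and its complex. At B3LYP-D3(BJ)/def2-SVP, in electronic energy, the SMD (solvation model based on density) continuum model of acetonitrile in place of the gas phase moves the barrier, counted from the complex of the two partners, by 0.7 kcal/mol: the two values count as about the same. At B3LYP-D3(BJ)/def2-SVP, in electronic energy, the SMD (solvation model based on density) continuum model of toluene in place of the gas phase moves the barrier, counted from the complex of the two partners, by 0.3 kcal/mol: the two values count as about the same. Back in the gas phase, the method can be varied. Level after level on the same structures (the saddle point and the minima on both sides, from B3LYP-D3(BJ)/def2-SVP), the barrier in electronic energy above the complex of the two partners in the gas phase reads 29.5 kcal/mol at B3LYP-D3(BJ)/def2-SVP, 30.8 kcal/mol at B3LYP-D3(BJ)/def2-TZVP, 33.4 kcal/mol at ωB97X-D/6-311+G(d,p), 32.7 kcal/mol at ωB97X-D/def2-SVP and 32.3 kcal/mol at ωB97M-V/def2-TZVP. The blind forecast of 27.0 kcal/mol for the barrier in electronic energy above the complex of the two partners at ωB97M-V/def2-TZVP//B3LYP-D3(BJ)/def2-SVP in the gas phase turned out 5.3 kcal/mol too low.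

The geometry comes next, beginning from the finished ring. The product end of the path has C8-C1 at 1.50 Å at the product end of the path and N3-C7 at 1.43 Å. The optimised saddle point has C8-C1 at 2.31 Å at the transition state. The forecast of 2.25 Å for C8-C1 turned out 0.06 Å too short, which counts as a hit. The same structure has N3-C7 at 2.04 Å. The forecast of 2.55 Å for N3-C7 turned out 0.51 Å too long.

How far have the bonds come at this point? Bond orders are Wiberg bond orders in the IAO basis and charges are IAO charges, at B3LYP-D3(BJ)/def2-SVP. The two new bonds carry a C8-C1 bond order of 0.27 at the transition state and an N3-C7 bond order of 0.39. The bonds of the partners carry a C8-N6 bond order of 1.20, a C1-C7 bond order of 2.33 and an N6-N3 bond order of 2.28. On the scale from reactant to product, C8-C1 stands at 27% of its change in bond order, and N3-C7 stands at 36% of its change in bond order. The two forming bonds have made 31% of their change in bond order on average, with a synchronicity of 0.86 at the transition state. The blind forecast that the transition state would be central does not hold: the transition state is early.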